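The forecaster saw the structures, the bonds that change, the level and the medium. It saw no number of the calculation. I begin from the same place, with the step as drawn: `C[c:4]1[n:7][n:2][n:9](-c2cccc(-c3cc(F)cc(F)c3)c2)[n:8]1>>C[C:4]#[N+:8][N-:9]c1cccc(-c2cc(F)cc(F)c2)c1.[N:7]#[N:2]`. The step drawn here, read from left to right, is a loss of dinitrogen from a 2,5-disubstituted tetrazole to a nitrile imine.

Now I read the drawing. The ring has five atoms. Going round it, I meet C4, N7, N2, N9 and N8. C4 carries a methyl group. N9 carries an aryl ring, and that ring bears a difluorophenyl group in the meta position. Two ring bonds break, C4-N7 and N9-N2. N7 and N2 leave as dinitrogen, and N2-N7 is a triple bond in that product. A chain of C4, N8 and N9 stays behind. As drawn, C4-N8 is a triple bond there. N8 has the formal plus charge and N9 the formal minus charge.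

What would someone with only this drawing say? The forecaster reasoned that the ring must give up its stabilisation before the new triple bond in dinitrogen is complete. It thought that this loss would be a large part of the barrier. The forecaster expected the methyl group to do little. It argued that the aryl group would spread the negative charge on N9 and ease the product end. That help should reach a product-like transition state too. It judged that nothing in the substitution pattern would offer strong assistance. That should leave the barrier with little relief from the substituents.

The geometry came next for the forecaster. The forecaster expected C4-N7 to be the longer of the two breaking bonds at the transition state. It reasoned that breaking this bond should ease the ring around the linear unit emerging at C4 and N8. It pictured both bonds stretched toward separation. It expected the dinitrogen unit to be close to its final triple bond. It concluded that the transition state would be late.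

Now I leave the forecast and take the calculation one item at a time. What follows is free energy (harmonic, 1 atm) at PBE0-D3(BJ)/def2-TZVP on geometries from B3LYP-D3(BJ)/def2-SVP in the gas phase wherever nothing else is named, with each barrier counted from the minimum at the reactant end of the path. My first question is the height of the climb. The calculation gives the ring a barrier in free energy (harmonic, 1 atm) above the minimum at the reactant end of the path at PBE0-D3(BJ)/def2-TZVP//B3LYP-D3(BJ)/def2-SVP in the gas phase that comes to 41.6 kcal/mol. The blind forecast of 38.0 kcal/mol for the barrier in free energy (harmonic, 1 atm) above the minimum at the reactant end of the path at PBE0-D3(BJ)/def2-TZVP//B3LYP-D3(BJ)/def2-SVP in the gas phase was 3.6 kcal/mol too low. The balance of the whole step is a reaction energy of 15.0 kcal/mol in free energy (harmonic, 1 atm) between the minima at the two ends of the path at PBE0-D3(BJ)/def2-TZVP//B3LYP-D3(BJ)/def2-SVP in the gas phase. The path has a single stage, and the saddle point has a single imaginary frequency of 440i cm-1.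

I take the lengths bond by bond. In the ring I find C4-N7 at 1.36 Å at the reactant end of the path. The saddle point has C4-N7 at 1.78 Å at the transition state. The forecast of 2.10 Å for C4-N7 was 0.32 Å too long.

Now the other bond. The ring has N9-N2 at 1.33 Å at the reactant end of the path, and the saddle point has N9-N2 at 2.19 Å at the transition state. The forecast of 1.95 Å for N9-N2 was 0.24 Å too short.

Lengths are done, so I need a scale for the bonds themselves: the charges are IAO charges and the bond orders are of Wiberg's kind, in the IAO basis, at B3LYP-D3(BJ)/def2-SVP. The two breaking bonds show a C4-N7 bond order of 0.54 at the transition state and an N9-N2 bond order of 0.31. On the other side of the ledger I find a C4-N8 bond order of 1.91 and an N2-N7 bond order of 2.52.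

Then I check the two atoms that leave. The calculation has N7 with a charge of -0.21 e at the reactant end of the path and N7 with a charge of -0.05 e at the transition state. Its partner shows N2 with a charge of -0.10 e at the reactant end of the path and N2 with a charge of -0.04 e at the transition state.

How far has each breaking bond come? C4-N7 has made 60% of its change in bond order, and N9-N2 has made 76% of its change in bond order. I look at the motion across the saddle point as well. Of the stretching of the two breaking bonds in the imaginary mode, C4-N7 makes up 88%. Along the path C4-N7 lags behind N9-N2. On average the two breaking bonds stand at 68% of their change in bond order at the transition state.

Where on the path does that put the saddle point? The blind forecast that the transition state would be late holds: the transition state is late. For steps of this kind the more reliable ωB97M-V/def2-TZVP puts the reaction energy about 5 kcal/mol lower than PBE0-D3(BJ)/def2-TZVP does, which would make it about +10 kcal/mol in free energy for this step.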